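In `NN=[N+:8]=[CH-:6].[H]/N=[CH:3]/C>>[H]/N=[C:3](/C)[CH2:6]/[N:8]=N/N`, the bonds to be made are C6-H3 and C6-C3, and the bond to be broken is C3-H3. What is called its class here: steps of two public data sets, computed anew, whose bonds form, break and change in order between the same elements and in the same pattern as this one's.

One reactant, `[CH-:6]=[N+:8]=NN`, is an open chain of four heavy atoms: an amino nitrogen, its neighbouring nitrogen, N8 and C6. C6 stands at the end of that chain, where it bears one hydrogen and a formal negative charge and is joined to N8 by a double bond. N8 carries the formal positive charge and has a further double bond, to the neighbouring nitrogen, which holds the amino group by a single bond. The other reactant, `[H]/N=[CH:3]/C`, is the imine of acetaldehyde. Its C3 carries H3, a methyl group and a double bond to a nitrogen, and that nitrogen holds one hydrogen of its own. Neither molecule contains a ring as drawn. In this one step, C3-H3 breaks while C6-H3 and C6-C3 form, so C6 enters the bond between C3 and H3. C6-N8 drops to a single bond. At the saddle point, three of the four named atoms form a ring, and a bond that changes lies outside it. The product, `[H]/N=[C:3](/C)[CH2:6]/[N:8]=N/N`, has a new carbon-carbon bond: C3 now bears the methyl group, the imine nitrogen and C6, and C6 now bears two hydrogens, one of them the former H3, along with N8. Neither C6 nor N8 carries a formal charge in the product.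

Both barriers are electronic energies in the gas phase, counted from the separated molecules, on geometries from B3LYP-D3(BJ)/def2-SVP. The barrier of this step: 18.3 kcal/mol at B3LYP/def2-SVP; 14.1 kcal/mol at B3LYP-D3(BJ)/def2-SVP; the move, -4.2 kcal/mol. The class's own record, 48 steps computed alike: a median move of -4.5 kcal/mol, eight of ten from -6.2 kcal/mol to -3.6 kcal/mol: this step lies inside that span. What to allow for on a next step of this class computed alike: 1.7 kcal/mol around the barrier at B3LYP/def2-SVP with the class's median added, as in eight of ten or more of these steps. For this step the sum is 13.8 kcal/mol and the barrier at B3LYP-D3(BJ)/def2-SVP 14.1 kcal/mol: 0.3 kcal/mol apart, within the allowance; with nothing added the two barriers lie 4.2 kcal/mol apart; this step is one of the 48 steps counted.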